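`[H]/N=C/[C:2]1([CH3:8])O[CH2:4]1.[NH:6]=[CH2:1]`

Let us draw the ring of six atoms in which everything happens at the saddle point: C1, C4, C2, C8, H8 and N6. Two molecules supply these atoms. One is `[H]/N=C/[C:2]1([CH3:8])O[CH2:4]1`, a three-membered cyclic ether whose carbon C2 carries an imine arm and the methyl group C8. The other is the small imine `[NH:6]=[CH2:1]`. The product we are heading for is `[H]/N=C/[C:2](O[CH2:4][CH2:1][NH2:6])=[CH2:8]`.

We read the changes off the drawings. C4-C1 forms, and that ties the methylene carbon of the ether ring to the carbon end of the small imine. N6-H8 forms as well, while C8-H8 breaks, so the hydrogen passes from the methyl group to the nitrogen. C4-C2 breaks, and the small ring opens at its carbon-carbon side while the oxygen keeps both of its carbon neighbours. C2-C8 rises to a double bond. C1-N6 drops to a single bond. We end with an open chain, an enol ether bearing an aminoethyl tail.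

Now we need an energy scale, and we fix our convention: the level is B3LYP-D3(BJ)/def2-SVP in the gas phase and the energies are given in electronic energy, unless something else is named; a barrier is counted from the separated molecules. How high is the climb to this saddle point, counted that way? For the level of the geometry itself, the calculation finds a 54.0 kcal/mol barrier in electronic energy above the separated molecules at B3LYP-D3(BJ)/def2-SVP in the gas phase.

What does the number become when the level changes and the structures stay as optimised? We begin with the nearest relative by name, the one without the dispersion correction, where we have a 60.1 kcal/mol barrier in electronic energy above the separated molecules at B3LYP/def2-SVP//B3LYP-D3(BJ)/def2-SVP in the gas phase. On that correction alone, at B3LYP-D3(BJ)/def2-SVP, in electronic energy, the D3(BJ) dispersion term lowers the barrier, counted from the separated molecules, by 6.1 kcal/mol.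

Next on the board is a level that differs in both parts of its name. Its single points yield a 62.0 kcal/mol barrier in electronic energy above the separated molecules at M06-2X/def2-TZVP//B3LYP-D3(BJ)/def2-SVP in the gas phase. Set against our starting value, in electronic energy in the gas phase, the change from B3LYP-D3(BJ)/def2-SVP to M06-2X/def2-TZVP//B3LYP-D3(BJ)/def2-SVP raises the barrier, counted from the separated molecules, by 8.0 kcal/mol.

One level remains. Computed there, the step has a 64.1 kcal/mol barrier in electronic energy above the separated molecules at ωB97M-V/def2-TZVP//B3LYP-D3(BJ)/def2-SVP in the gas phase. And how wide is the distance from the geometry's own level? We write it beside the others: in electronic energy in the gas phase, the change from B3LYP-D3(BJ)/def2-SVP to ωB97M-V/def2-TZVP//B3LYP-D3(BJ)/def2-SVP raises the barrier, counted from the separated molecules, by 10.1 kcal/mol.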